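`Br[c:1]1o[cH:7][cH:3][cH:9]1.FC(F)[CH:4]=[O:2]`

How far can one group on C1 shift the climb when a five-membered ring takes up a carbonyl partner across the two carbons beside its ring oxygen?

The bromo member shows what all four have in common: `Br[c:1]1o[cH:7][cH:3][cH:9]1.FC(F)[CH:4]=[O:2]>>FC(F)[C@@H:4]1[C@H:7]2O[C@:1](Br)([CH:9]=[CH:3]2)[O:2]1`. Two bonds form: C7-C4 and C1-O2. C1 and C7 become the two bridgeheads of a bicycle with three bridges: the old ring oxygen, the pair C3 and C9, and the new pair C4 and O2. At the transition state the reacting atoms form a ring of six atoms. Inside the old ring, C3-C9 rises to a double bond. C7-C3 drops to a single bond, C9-C1 drops to a single bond, and in the carbonyl partner C4-O2 drops to a single bond.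

What differs from member to member, and where does it sit? Only the group on C1 changes, and C1 is itself a reacting atom, the carbon that takes up O2. C7, the other reacting carbon of the ring, carries hydrogen in all four, and C4 carries the difluoromethyl group in all four. The same two bonds form in every member, in a ring of the same size, and the atom on C1 is what sorts them as drawn. The bromo member has a lone halogen atom there, and the ethyl member a two-carbon chain joined through carbon. The methoxy and methylthio members share one drawn form: a methyl group held to C1 through a single atom, oxygen in the methoxy member and sulfur in the methylthio member.

How high is the climb for these four, and how wide is the spread? The level is ωB97M-V/def2-TZVP//B3LYP-D3(BJ)/def2-SVP in the gas phase, the energies are given in electronic energy and a barrier is counted from the separated molecules, unless something else is named. In the calculation, the lowest barrier in electronic energy above the separated molecules at ωB97M-V/def2-TZVP//B3LYP-D3(BJ)/def2-SVP in the gas phase in the series is 7.0 kcal/mol, for the methoxy member. Against this, the highest barrier in electronic energy above the separated molecules at ωB97M-V/def2-TZVP//B3LYP-D3(BJ)/def2-SVP in the gas phase in the series is 17.4 kcal/mol, for the bromo member. Two members are still open. The calculation finds a barrier for the methylthio member of 12.8 kcal/mol in electronic energy above the separated molecules at ωB97M-V/def2-TZVP//B3LYP-D3(BJ)/def2-SVP in the gas phase. Next to it stands a barrier for the ethyl member of 13.8 kcal/mol in electronic energy above the separated molecules at ωB97M-V/def2-TZVP//B3LYP-D3(BJ)/def2-SVP in the gas phase. Across the four lies a range of 10.4 kcal/mol between the lowest and the highest value of the barrier in electronic energy above the separated molecules at ωB97M-V/def2-TZVP//B3LYP-D3(BJ)/def2-SVP in the gas phase in the series.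

Does the reaction energy go along with the barrier here? In rising order of the reaction energy in electronic energy between the separate, relaxed molecules of the two sides at ωB97M-V/def2-TZVP//B3LYP-D3(BJ)/def2-SVP in the gas phase: the methoxy member, -12.2 kcal/mol; the ethyl member, -7.1 kcal/mol; the bromo member, -5.4 kcal/mol, and the methylthio member, -5.3 kcal/mol, about the same. Among the four members, in every pair that differs in both, the lower barrier in electronic energy above the separated molecules at ωB97M-V/def2-TZVP//B3LYP-D3(BJ)/def2-SVP in the gas phase goes with the lower reaction energy between the separate, relaxed molecules of the two sides; in one further pair the barrier differs though the reaction energy does not.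

Now the two new bonds themselves. A word on terms: by bond order is meant the Wiberg bond order in the IAO basis, by charge the IAO charge, at B3LYP-D3(BJ)/def2-SVP. Where does each transition state stand on the path? The transition state is central in all four members. Which of C7-C4 and C1-O2 has come further in each member? At the transition state of the bromo member, C1-O2 is less advanced than C7-C4, and C7-C4 is further along than C1-O2 at the transition state of the ethyl member. Among the two members with a methyl group held through one atom, at the transition state of the methoxy member, C1-O2 is less advanced than C7-C4, and at the transition state of the methylthio member, C7-C4 is further along than C1-O2.

How long is each of these bonds at the transition state? Take C7-C4: in rising order of the length of C7-C4 at the transition state: the methylthio member, 1.75 Å; the methoxy member, 1.81 Å, and the bromo member, 1.82 Å, and the ethyl member, 1.84 Å, about the same. Then the bond to the carbon that carries the group: in rising order of the length of C1-O2 at the transition state: the bromo member, 2.06 Å, and the ethyl member, 2.06 Å, about the same; the methylthio member, 2.12 Å; the methoxy member, 2.20 Å. Among the four members, in every pair that differs in both, the lower barrier in electronic energy above the separated molecules at ωB97M-V/def2-TZVP//B3LYP-D3(BJ)/def2-SVP in the gas phase goes with the longer C1-O2 distance at the transition state; in one further pair the barrier differs though that distance does not.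

One question remains on the two atoms of that bond: how much charge do they carry at the transition state? In rising order of the charge on O2 at the transition state: the methoxy member, -0.56 e, and the methylthio member, -0.54 e, about the same; the ethyl member, -0.51 e, and the bromo member, -0.49 e, about the same. And on C1 itself, in rising order of the charge on C1 at the transition state: the methylthio member, 0.17 e; the bromo member, 0.21 e; the ethyl member, 0.33 e; the methoxy member, 0.49 e. Among the four members, in four of the five pairs that differ in both, the lower barrier in electronic energy above the separated molecules at ωB97M-V/def2-TZVP//B3LYP-D3(BJ)/def2-SVP in the gas phase goes with the more positive charge on C1 at the transition state, in the other one with the less positive.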